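On seeing the structures, the forecaster thought of an exchange of two substituents between neighbouring carbons. The reaction is `C[N:8](O)[C:7](C)(O)[CH2:3][OH:5]>>C[N:8](O)[CH2:3][C:7](C)(O)[OH:5]`. Read off the drawing, the reactant `C[N:8](O)[C:7](C)(O)[CH2:3][OH:5]` has N8 on C7 and the hydroxyl oxygen O5 on C3, and the product `C[N:8](O)[CH2:3][C:7](C)(O)[OH:5]` has the two the other way round. Four bonds change: C3-N8 forms, C7-O5 forms, C3-O5 breaks, C7-N8 breaks. The reacting atoms C3, C7, N8 and O5 make up a ring of four atoms at the transition state.

The forecaster reasoned that a double migration over one carbon-carbon bond is a four-centre process that symmetry disfavours. It pictured both migrating atoms bridging the two carbons at once, each partly bonded to both. It argued that the carbons would have to rehybridise toward planarity while keeping two partial bonds apiece. The barrier was therefore expected to exceed what an ionic alternative would need. The forecaster judged that the two sides hold comparable sets of bonds between carbon and heteroatoms, so that the reaction should be close to thermoneutral. From this the forecaster inferred that the transition state would be neither early nor late. Both forming bonds were expected to be stretched to about the same degree, and the forecaster thought the bond to nitrogen would be a little longer than the bond to oxygen because nitrogen is the larger atom.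

The geometry of the saddle point comes next. The calculation gives 2.05 Å for C3-N8 and 2.19 Å for C7-O5 and 1.93 Å for C3-O5 and 2.39 Å for C7-N8 at the transition state. The guess that the forming bond to nitrogen would be longer than the one to oxygen does not hold. On the two bonds to O5: C3-O5 at the transition state, 1.93 Å, is shorter than C7-O5, 2.19 Å.

How far each bond has changed needs a definition: by bond order is meant the Wiberg bond order in the IAO basis, by charge the IAO charge, at B3LYP-D3(BJ)/def2-SVP on the data set's geometries. For the two breaking bonds, C7-N8 has made 77% of its change in bond order at the transition state, and C3-O5 has made 62% of its change in bond order. For the two forming bonds, C3-N8 has made 36% of its change in bond order, and C7-O5 has made 19% of its change in bond order. Set against each other at C7: C7-N8 is further along than C7-O5 at the transition state. At C3 the same question applies: at the transition state, C3-O5 is further along than C3-N8. Over the whole ring, on average the four forming and breaking bonds stand at 48% of their change in bond order at the transition state, and the calculation assigns a synchronicity of 0.71 at the transition state. The charges at the two ring atoms whose bonds have changed as just described are 0.38 e on C7 at the transition state and -0.72 e on O5.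

The energies require a convention: unless something else is named, an energy here is an electronic energy at B3LYP-D3/TZVP in the gas phase, and a barrier is counted from the reactant as the data set optimised it on its own. The energies are the RGD1 data set's own, at B3LYP-D3/TZVP; the set assigned the saddle point to this reaction with a trained classifier and reports no path followed from it at a DFT level; bond orders and charges are ours, at B3LYP-D3(BJ)/def2-SVP on the data set's geometries. What is shown, then, is a saddle point with that provenance, for which the calculation gives a 78.3 kcal/mol barrier in electronic energy at B3LYP-D3/TZVP in the gas phase (above the reactant as the data set optimised it on its own). Between the two sides the calculation gives a -9.8 kcal/mol reaction energy in electronic energy at B3LYP-D3/TZVP in the gas phase (between the molecules of the two sides, each as the data set optimised it on its own). At this level the calculation puts the reaction further downhill than the forecast of close to thermoneutral. For the back reaction it gives an 88.1 kcal/mol reverse barrier in electronic energy at B3LYP-D3/TZVP in the gas phase (above the product as the data set optimised it on its own).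

The verdicts can now be taken item by item. On the height of the barrier: the blind forecast of 62.0 kcal/mol for the barrier in electronic energy at B3LYP-D3/TZVP in the gas phase (above the reactant as the data set optimised it on its own) lies 16.3 kcal/mol under the calculated value. On the position of the transition state: the blind forecast that the transition state would be central holds: this is a central transition state. On the new bond to nitrogen: the blind forecast of 2.10 Å for C3-N8 at the transition state is 0.05 Å longer than the calculated value and counts as a hit. On the new bond to oxygen: the forecast of 2.00 Å for C7-O5 is 0.19 Å shorter than the calculated value.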